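On the left of `CC(C)(C)c1cccc[c:5]1[O:4][C:3](C)=[S:8]>>CC(C)(C)c1cccc[c:5]1[S:8][C:3](C)=[O:4]`, the ring carbon C5 carries the oxygen O4, and the next ring carbon round carries a tert-butyl group. O4 is bonded to C3, and C3 holds a methyl group and a double bond to the sulfur S8. On the right, C5 carries S8 and C3 has a double bond to O4, with the tert-butyl group and the methyl group still in their old places. Reading across the arrow, C5-S8 forms and C5-O4 breaks. O4-C3 rises to a double bond, and C3-S8 drops to a single bond.

The step drawn here, read from left to right, is a 1,3 shift of an aryl group from oxygen to sulfur in O-aryl thiono compounds.

Anyone planning to use this step has a plain question: how high is the saddle point between these two structures? Then come the questions about the number itself. What does a swap of basis set do to it? What does a swap of functional do to it? And what separates the product from the reactant?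

The saddle point and the minima on both sides were optimised at B3LYP-D3(BJ)/def2-SVP. Every other level here is a single point on those geometries. What follows is electronic energy at B3LYP-D3(BJ)/def2-SVP in the gas phase, with each barrier counted from the reactant at its lowest located minimum, wherever nothing else is named.

Take the shifts before the barriers themselves. Start with a swap of basis set alone. In electronic energy in the gas phase, the change from B3LYP-D3(BJ)/def2-SVP to B3LYP-D3(BJ)/6-31G(d)//B3LYP-D3(BJ)/def2-SVP moves the barrier, counted from the reactant at its lowest located minimum, by 0.2 kcal/mol: the two values count as about the same. A second swap of basis set is next. In electronic energy in the gas phase, the change from B3LYP-D3(BJ)/def2-SVP to B3LYP-D3(BJ)/def2-TZVP//B3LYP-D3(BJ)/def2-SVP lowers the barrier, counted from the reactant at its lowest located minimum, by 1.9 kcal/mol. Now the functional changes, and the basis set of the geometry stays. In electronic energy in the gas phase, the change from B3LYP-D3(BJ)/def2-SVP to ωB97X-D/def2-SVP//B3LYP-D3(BJ)/def2-SVP raises the barrier, counted from the reactant at its lowest located minimum, by 5.1 kcal/mol. The last level has a different basis set as well. In electronic energy in the gas phase, the change from B3LYP-D3(BJ)/def2-SVP to ωB97X-D/6-311+G(d,p)//B3LYP-D3(BJ)/def2-SVP raises the barrier, counted from the reactant at its lowest located minimum, by 3.1 kcal/mol.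

Now the barriers themselves, in that same order, opening with the level of the geometry. For the climb to the saddle point, the reactant faces a 43.5 kcal/mol barrier in electronic energy above the reactant at its lowest located minimum at B3LYP-D3(BJ)/def2-SVP in the gas phase. With the first swap of basis set, the step has a 43.3 kcal/mol barrier in electronic energy above the reactant at its lowest located minimum at B3LYP-D3(BJ)/6-31G(d)//B3LYP-D3(BJ)/def2-SVP in the gas phase. With the second swap, the step carries a 41.6 kcal/mol barrier in electronic energy above the reactant at its lowest located minimum at B3LYP-D3(BJ)/def2-TZVP//B3LYP-D3(BJ)/def2-SVP in the gas phase. The change of functional brings a 48.6 kcal/mol barrier in electronic energy above the reactant at its lowest located minimum at ωB97X-D/def2-SVP//B3LYP-D3(BJ)/def2-SVP in the gas phase. The last level, with its other basis set as well, brings a 46.6 kcal/mol barrier in electronic energy above the reactant at its lowest located minimum at ωB97X-D/6-311+G(d,p)//B3LYP-D3(BJ)/def2-SVP in the gas phase.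

The two ends of the step have numbers of their own, taken in the same order. The step as optimised comes out with a reaction energy that comes to -8.2 kcal/mol in electronic energy between the reactant and the product, each at its lowest located minimum at B3LYP-D3(BJ)/def2-SVP in the gas phase. Under the first swap of basis set it shows a reaction energy that comes to -6.9 kcal/mol in electronic energy between the reactant and the product, each at its lowest located minimum at B3LYP-D3(BJ)/6-31G(d)//B3LYP-D3(BJ)/def2-SVP in the gas phase. Under the second swap it shows a reaction energy that comes to -10.8 kcal/mol in electronic energy between the reactant and the product, each at its lowest located minimum at B3LYP-D3(BJ)/def2-TZVP//B3LYP-D3(BJ)/def2-SVP in the gas phase. The change of functional gives a reaction energy that comes to -7.1 kcal/mol in electronic energy between the reactant and the product, each at its lowest located minimum at ωB97X-D/def2-SVP//B3LYP-D3(BJ)/def2-SVP in the gas phase. The last level brings a reaction energy that comes to -8.9 kcal/mol in electronic energy between the reactant and the product, each at its lowest located minimum at ωB97X-D/6-311+G(d,p)//B3LYP-D3(BJ)/def2-SVP in the gas phase.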